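`c1cc([C@@H:4]([CH3:5])[O:3][CH:6]=[O:9])ccn1>>c1cc([CH:4]=[CH2:5])ccn1.[O:3]=[CH:6][OH:9]`

`Fc1ccccc1[C@@H:4]([CH3:5])[O:3][CH:6]=[O:9]>>Fc1ccccc1[CH:4]=[CH2:5].[O:3]=[CH:6][OH:9]`

The two reactions drawn here belong to one class: read from left to right, each is an ester pyrolysis (syn elimination of an acid from a carboxylic or carbonic ester).

What stays the same in the 4-pyridyl member and the 2-fluorophenyl member is the working end of the molecule. Each starting material is the formate ester of a secondary alcohol. C4 carries one hydrogen, the methyl carbon C5, an aromatic ring and the ester oxygen O3. O3 is joined to the formyl carbon C6, whose carbonyl oxygen is O9. In both reactions the carbonyl oxygen takes H5 from the methyl group: H5-O9 forms and H5-C5 breaks. C4-O3 breaks in the same step. C5-C4 rises to a double bond, O3-C6 rises to a double bond, and C6-O9 drops to a single bond. At the transition state H5, C5, C4, O3, C6 and O9 form a ring of six atoms. The one group that changes is the aromatic ring, and it sits directly on C4, an atom in the reacting ring. In the 4-pyridyl member it is a pyridine ring, its nitrogen opposite the ring carbon that carries C4. In the 2-fluorophenyl member it is a benzene ring with fluorine on the ring carbon next to that one. Both reactions give formic acid, built from O3, C6, O9 and H5. The other product is an alkene, with C4 and C5 as a vinyl group on the ring: a vinylpyridine from the 4-pyridyl member, a fluorostyrene from the 2-fluorophenyl member.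

Every barrier below is an electronic energy at B3LYP-D3(BJ)/def2-SVP; no lower barrier is named where the two lie within 1.0 kcal/mol; no structure is optimised anew in the solvent model: the geometries are the gas-phase ones; the two barriers have the same kind of zero: the reactant at its lowest located minimum. The barriers in the gas phase are 44.9 kcal/mol for the 4-pyridyl member and 43.5 kcal/mol for the 2-fluorophenyl member: the 2-fluorophenyl member has the lower barrier, by 1.4 kcal/mol. In a conductor-like polarizable continuum model of acetonitrile the barrier is 44.2 kcal/mol for the 4-pyridyl member and 40.8 kcal/mol for the 2-fluorophenyl member; between the two lies a gap of 3.4 kcal/mol, the 2-fluorophenyl member being the lower. The 4-pyridyl member's barrier moves by -0.7 kcal/mol from the gas phase to the conductor-like model of acetonitrile, the 2-fluorophenyl member's by -2.7 kcal/mol; the gap between the two, counted as the 2-fluorophenyl member's barrier less the 4-pyridyl member's, changes from -1.4 kcal/mol to -3.4 kcal/mol, by 2.0 kcal/mol. With 195 pairs of 216 reactions of this class counted, a single barrier moves by a median of 0.6 kcal/mol, the gap of a pair by a median of 0.6 kcal/mol, signs left aside; eight of ten gaps stay within 1.4 kcal/mol; where the gap is called in the gas phase, in 136 pairs, the order holds in the conductor-like model of acetonitrile in 129, turns in none and is too close to call in 7; this pair is one of those counted. Turning to a further pair of the class, take the gap in the gas phase as the estimate of the gap in the conductor-like model of acetonitrile, usually to within 1.4 kcal/mol; a barrier's own median move, 0.6 kcal/mol, does not exceed a gap's 0.6 kcal/mol; none of these numbers says how accurate the continuum model is. This pair's own move of the gap, 2.0 kcal/mol, lies beyond the 1.4 kcal/mol that covers eight cases of ten; the order of the two holds, with the 2-fluorophenyl member the lower in the gas phase as in the conductor-like model of acetonitrile.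

How often such an estimate holds was counted on some computed cases of the class; for further cases it may hold less often.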